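The 2-chlorophenyl member is drawn as `[CH3:7][OH:9].COC[C:8](c1ccccc1Cl)=[O:1]>>[CH2:7]=[O:9].COC[C@@H:8](c1ccccc1Cl)[OH:1]`, and the 4-(trifluoromethyl)phenyl member as `[CH3:7][OH:9].COC[C:8](c1ccc(C(F)(F)F)cc1)=[O:1]>>[CH2:7]=[O:9].COC[C@@H:8](c1ccc(C(F)(F)F)cc1)[OH:1]`. As drawn, from left to right, either reaction is an uncatalysed transfer of two hydrogens from an alcohol to a carbonyl group.

The alcohol is the same in both reactions: methanol, `[CH3:7][OH:9]`, with carbon C7 bonded to oxygen O9, H7 on C7 and H9 on O9. Each ketone also has a common core, a carbonyl carbon C8 double-bonded to oxygen O1 and carrying a methoxymethyl group. In both reactions two bonds form, H7-C8 and H9-O1, and two break, H7-C7 and O9-H9. C7-O9 rises to a double bond, and C8-O1 drops to a single bond. The one group that is changed is the substituted phenyl ring, which sits directly on C8, an atom that gains a bond. In the 2-chlorophenyl member, the ketone `COC[C:8](=[O:1])c1ccccc1Cl` has chlorine on the ring carbon next to the one bonded to C8. In the 4-(trifluoromethyl)phenyl member, the ketone `COC[C:8](=[O:1])c1ccc(C(F)(F)F)cc1` has the trifluoromethyl group on the ring carbon opposite the one bonded to C8. Both reactions give formaldehyde, `[CH2:7]=[O:9]`. The second product is a secondary alcohol, `COC[C@H:8]([OH:1])c1ccccc1Cl` for the 2-chlorophenyl member and `COC[C@H:8]([OH:1])c1ccc(C(F)(F)F)cc1` for the 4-(trifluoromethyl)phenyl member. Its carbon C8 bears the former H7, the hydroxyl oxygen O1 with the former H9, the methoxymethyl group and the ring.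

Gaps of 1.0 kcal/mol or less are left uncalled; one set of geometries, from the gas phase, serves both media; electronic energy and the level B3LYP-D3(BJ)/def2-SVP apply to every barrier here; a barrier means, for both members, the height above the separated molecules. In the gas phase the calculation gives 22.4 kcal/mol for the 2-chlorophenyl member and 23.6 kcal/mol for the 4-(trifluoromethyl)phenyl member, a gap of 1.2 kcal/mol with the 2-chlorophenyl member as the lower. In a conductor-like polarizable continuum model of acetonitrile, the 2-chlorophenyl member has a barrier of 25.2 kcal/mol and the 4-(trifluoromethyl)phenyl member one of 25.6 kcal/mol: 0.4 kcal/mol apart, and so too close to call. The barriers move by +2.8 kcal/mol for the 2-chlorophenyl member and by +2.0 kcal/mol for the 4-(trifluoromethyl)phenyl member between the gas phase and the conductor-like model of acetonitrile; taken as the 4-(trifluoromethyl)phenyl member's barrier less the 2-chlorophenyl member's, the gap is +1.2 kcal/mol in the gas phase and +0.4 kcal/mol in the conductor-like model of acetonitrile, a move of 0.8 kcal/mol. Over 250 counted pairs, made of 226 reactions of this class, a single barrier moves by a median of 2.4 kcal/mol, the gap of a pair by a median of 0.4 kcal/mol, signs left aside; eight of ten gaps stay within 0.9 kcal/mol; counted over the 136 pairs whose gap is called in the gas phase: the same order in the conductor-like model of acetonitrile in 111, the other order in none, too close to call in 25; this pair is among those counted. If a further pair of this class is in question, take the gap in the gas phase as the estimate of the gap in the conductor-like model of acetonitrile, usually to within 0.9 kcal/mol; the barriers themselves move at least twice as far: 2.4 kcal/mol in the median against 0.4 kcal/mol; these numbers are on the change of medium alone, not on how true the continuum model is. For this pair the gap's move is 0.8 kcal/mol: within the 0.9 kcal/mol that covers eight cases of ten; the pair's order, called in the gas phase, comes too close to call in the conductor-like model of acetonitrile.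

How often such an estimate holds was counted on some computed cases of the class; for further cases it may hold less often.

With the geometries unchanged, a better level, ωB97M-V/def2-TZVP, gives gas-phase barriers of 31.4 kcal/mol for the 2-chlorophenyl member and 32.2 kcal/mol for the 4-(trifluoromethyl)phenyl member.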